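Note to self, on one swapped group. Start from the drawing: `C[C:1](=[O:8])[CH:9]=[C:3]=[O:7].CC[C:6]#[CH:10]>>CC[c:6]1[o:8][c:1](C)[cH:9][c:3](=[O:7])[cH:10]1`. The ketene partner `C[C:1](=[O:8])[CH:9]=[C:3]=[O:7]` has a methyl group and O8 on C1, and C9 links C1 to C3, which carries O7. The alkyne `CC[C:6]#[CH:10]` has the ethyl group on C6 and a hydrogen on C10. The other member puts a trifluoromethyl group on C6, as in `FC(F)(F)[C:6]#[CH:10]`, and changes nothing else. The varied group therefore sits directly on an atom that gains a bond, and C10, the other alkyne carbon, is next to it. Two bonds form, O8-C6 and C3-C10. In the drawn product O8-C1 drops to a single bond, C9-C3 drops to a single bond, C6-C10 drops to a double bond, and C1-C9 rises to a double bond. That product, `CCc1cc(=O)cc(C)o1`, holds a six-membered ring.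

The forecaster pictured the alkyne pushing electrons into the ketene partner. It reasoned that C3-C10 would lead the closure and O8-C6 would trail. An ethyl group on C6 should enrich C10, the atom expected to push toward C3. A trifluoromethyl group should pull density out of the triple bond and leave C10 poorer. The forecaster judged that a more welcoming C6 would give only weak compensation. It concluded that the ethyl member would have the lower barrier, and it guessed a size for the gap.

What follows is electronic energy at ωB97M-V/def2-TZVP on geometries from B3LYP-D3(BJ)/def2-SVP in the gas phase wherever nothing else is named, with each barrier counted from the separated molecules. The blind forecast that the ethyl member would have the lower barrier holds: the barrier in electronic energy above the separated molecules at ωB97M-V/def2-TZVP//B3LYP-D3(BJ)/def2-SVP in the gas phase for the ethyl member, 20.1 kcal/mol, is lower than that for the trifluoromethyl member, 22.7 kcal/mol. Between the two members, the barrier in electronic energy above the separated molecules at ωB97M-V/def2-TZVP//B3LYP-D3(BJ)/def2-SVP in the gas phase of the ethyl member lies 2.6 kcal/mol below that of the trifluoromethyl member. The blind forecast of 3.0 kcal/mol for the gap by which the ethyl member would lie below the other, both barriers taken in electronic energy above the separated molecules at ωB97M-V/def2-TZVP//B3LYP-D3(BJ)/def2-SVP in the gas phase, came out 0.4 kcal/mol too large, which counts as a hit.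

Now the transition states, taken bond by bond. A note for myself on the terms: by bond order is meant the Wiberg bond order in the IAO basis, by charge the IAO charge, at B3LYP-D3(BJ)/def2-SVP. The changed group sits on C6. The bond to ask about is O8-C6. O8-C6 at the transition state of the ethyl member, 2.31 Å, is longer than that bond at the transition state of the trifluoromethyl member, 2.10 Å. The other new bond runs from C10, the neighbour of C6, to C3. C3-C10 at the transition state of the trifluoromethyl member, 2.20 Å, is longer than that bond at the transition state of the ethyl member, 2.02 Å. At the transition state of the ethyl member, C3-C10 is further along than O8-C6. Along the path, the transition state is early in both members.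

Then the charges on the atoms of those two bonds. At the oxygen, the charge on O8 at the transition state of the trifluoromethyl member, -0.41 e, is more positive than that at the transition state of the ethyl member, -0.46 e. On its carbon partner, the charge on C6 at the transition state of the ethyl member, 0.14 e, is more positive than that at the transition state of the trifluoromethyl member, 0.03 e. At the alkyne's terminal carbon, the charge on C10 at the transition state of the ethyl member, -0.27 e, is more negative than that at the transition state of the trifluoromethyl member, -0.24 e. The ketene carbon shows 0.43 e on C3 at the transition state of the ethyl member, beside 0.45 e on C3 at the transition state of the trifluoromethyl member.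

For the whole step, the reaction energy in electronic energy between the separate, relaxed molecules of the two sides at ωB97M-V/def2-TZVP//B3LYP-D3(BJ)/def2-SVP in the gas phase for the ethyl member, -58.8 kcal/mol, is higher than that for the trifluoromethyl member, -60.3 kcal/mol. One more pair of barriers: the barrier in electronic energy above the separated molecules at B3LYP-D3(BJ)/def2-SVP in the gas phase for the trifluoromethyl member, 14.7 kcal/mol, is higher than that for the ethyl member, 12.2 kcal/mol.

And the O8-C6 distance at the transition state, how does it go with the barrier?

In this pair the lower barrier in electronic energy above the separated molecules at ωB97M-V/def2-TZVP//B3LYP-D3(BJ)/def2-SVP in the gas phase goes with the longer O8-C6 distance at the transition state.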